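`[Rh+2:2]<-1<-2<-3<-4([O:7]C(=[O:5])C(C)(C)C)(<-[n:1]5c(nc(O)c(O)c5C(=O)[NH:3][C@@H](C5CCCCC5)C)-c5ncc(c[cH:6]5)C)<-[cH]5[cH]4[cH]1[cH]3[cH-]25`

A: The organic partner first: a pyrimidine ring with hydroxyl groups, an amide arm and a pyridine ring bearing a methyl group, held on Rh2 through N1. Can you show the step?

B: Here it is: `[Rh+2:2]<-1<-2<-3<-4([O:7]C(=[O:5])C(C)(C)C)(<-[n:1]5c(nc(O)c(O)c5C(=O)[NH:3][C@@H](C5CCCCC5)C)-c5ncc(c[cH:6]5)C)<-[cH]5[cH]4[cH]1[cH]3[cH-]25>>[Rh+2:2]<-1<-2<-3<-4<-5(<-[O:7]=C(C(C)(C)C)[OH:5])([c:6]6cc(C)cnc6-c6nc(O)c(O)c([n:1]56)C(=O)[NH:3][C@H](C)C5CCCCC5)<-[cH]5[cH-]4[cH]3[cH]1[cH]52`. The origin of both geometries and energies is the neural network potential OrbMol v2.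

A: What else sits on the metal?

B: At the start Rh2 carries cyclopentadienyl and pivalate. The pivalate holds on through O7, and its carbonyl oxygen O5 stands free.

A: And the amide arm?

B: Its nitrogen carries H3 and a carbon with a methyl group and a cyclohexyl ring.

A: Which atoms move?

B: By the drawing, Rh2-C6 and H6-O5 form, and C6-H6 breaks. C6 is the pyridine carbon beside the carbon that links the pyridine to the pyrimidine, and in the end drawing the metal, N1, C6 and the linking carbons form a new ring. The step is a carbon-hydrogen cleavage at rhodium in which a bound carboxylate takes the hydrogen.

A: How near does C6 stand to the metal before anything happens?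

B: At the start C6 is within reach of Rh2, a contact that is not drawn.

A: Where does this complex come from, and what charge does it bear?

B: This is a single step of the cycle, from a complex taken as already formed. The whole carries one positive charge in all, and no counterion was included.

A: How does the carbon come onto the metal along the path?

B: Rh2-C6 passes from 2.48 Å through 2.19 Å at the saddle to 2.01 Å.

A: And the hydrogen on its way across?

B: C6-H6 passes from 1.08 Å in the first minimum to 1.26 Å at the transition state. H6-O5 is 1.40 Å in the transition state and 0.98 Å in the second minimum. At the transition state the angle C6-H6-O5 comes to 165°.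

A: How does the pivalate hold on the metal change through the step?

B: At the transition state Rh2-O7 is 2.09 Å; it is 2.04 Å in the first minimum and 2.16 Å in the second minimum.

A: What do the angles at the metal look like?

B: The angle O7-Rh2-C6 measures 99° in the transition state. The angle N1-Rh2-C6 passes from 80° in the transition structure to 80° in the second minimum.

A: Does the amide hydrogen H3 reach the pivalate oxygen O7?

B: In the first minimum H3···O7 is 1.9 Å, at the transition state 1.8 Å, in the second minimum 2.1 Å.

A: Where do the energies come from?

B: OrbMol v2 was fitted to ωB97M-V/def2-TZVPD; a small network trained at that level on similar steps corrected its electronic energies.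

A: Where does the barrier start?

B: The barrier starts from the form with a free carboxylate arm, not from the chelate. Barriers start from the starting form, in gas-phase electronic energy. The step demands a climb of 11.4 kcal/mol to the saddle point. The path began from one initial conformer.

A: Where does it finish?

B: The step ends 9.0 kcal/mol below its start. The second minimum then faces 20.4 kcal/mol for the reverse step.

A: What do these energies leave aside?

B: The electronic energies include no zero-point energy, while a hydrogen moves in this step.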